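`C[C:3](C)=[C:1](N)[CH:5](O)[OH:4]`

C3-O4 forms and C5-O4 breaks in the reaction `C[C:3](C)=[C:1](N)[CH:5](O)[OH:4]>>C[C:3](C)([OH:4])/[C:1](N)=[CH:5]/O`. The steps classed with this one are steps that start from one molecule, taken from two public data sets and computed anew; they share one pattern of bonds with it: a carbon-oxygen bond forms, a carbon-oxygen bond breaks, a carbon-carbon single bond becomes a double bond and a carbon-carbon double bond becomes a single bond. Membership goes by the changing bonds and by which of them share an atom, not by what else the molecule bears; the largest member has 10 non-hydrogen atoms. Now this molecule. The reactant is acyclic and carries no formal charge, with five carbons, one nitrogen and two oxygens. C3 carries two methyl groups and is double-bonded to C1. C1 carries an amino group, which gives the molecule an enamine unit, and a single bond to C5. C5 is a geminal diol carbon at the end of the chain: it bears one hydrogen and two hydroxyl groups, and O4 is the oxygen of one of them. In the step, the whole hydroxyl group of O4 passes from C5 to C3, across C1. C3-C1 drops to a single bond and C1-C5 rises to a double bond. At the saddle point O4, C5, C1 and C3 form a ring of four atoms. Reactant and product are isomers, and the product is an enol that is also an enamine: C3 is now a saturated carbon bearing the O4 hydroxyl group beside its two methyl groups, C1 bears the amino group on the new double bond, and C5 bears one hydrogen and the remaining hydroxyl group, drawn on the opposite side of that double bond from C3. Both barriers are electronic energies in the gas phase, counted from the minimum at the reactant end of the path, on geometries from B3LYP-D3(BJ)/def2-SVP. Between B3LYP-D3(BJ)/def2-SVP and ωB97M-V/def2-TZVP this step's barrier moves by +0.5 kcal/mol: from 62.3 kcal/mol to 62.8 kcal/mol. Over 302 steps of the class, computed alike, that change has a median of +0.7 kcal/mol; its middle eight tenths run from -1.5 kcal/mol to +4.4 kcal/mol: this step lies inside that span. A median move of +0.7 kcal/mol is less than the scatter around it: the allowance counts for more than the median; for a next step of this class computed alike, add the class's median to its barrier at B3LYP-D3(BJ)/def2-SVP and allow 3.7 kcal/mol either way for the barrier at ωB97M-V/def2-TZVP: in the class itself that held for eight of ten or more of the steps. With nothing added this step's barriers at B3LYP-D3(BJ)/def2-SVP and at ωB97M-V/def2-TZVP lie 0.5 kcal/mol apart; with the median added the sum reads 63.0 kcal/mol and misses by 0.2 kcal/mol: within the allowance. This step belongs to the 302 steps counted.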